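`CC(=O)c1cc[c:3]([O:4]/[C:2](C(F)(F)F)=[N:9]/C)cc1`

C3-N9 has to be made and C3-O4 has to be broken in `CC(=O)c1cc[c:3]([O:4]/[C:2](C(F)(F)F)=[N:9]/C)cc1>>CC(=O)c1cc[c:3]([N:9](C)[C:2](C(F)(F)F)=[O:4])cc1`. The step drawn here, read from left to right, is a Chapman rearrangement. The reactant is an aryl imidate: O4 ties the ring carbon C3 to the imidate carbon C2, and C2 is doubly bonded to N9. The ring is a six-membered carbocycle with an acetyl group para to C3, and that group is the ring's one substituent besides the reacting oxygen. C2 also bears a trifluoromethyl group, and N9 bears a methyl group. Across the double bond as drawn, that methyl group stands trans to O4. N9 and O4 are two bonds apart on the reactant side, each attached to C2, which places the nitrogen that bonds to C3 and the oxygen that parts from C3 within one three-atom unit. The product is an isomer of the reactant, a tertiary amide of trifluoroacetic acid. In it N9 links the ring at C3 to C2. O4-C2 rises to a double bond, and C2-N9 drops to a single bond. O4 is the carbonyl oxygen of the amide and has no bond to the ring. Geometries, harmonic frequencies and energies are all computed at B3LYP-D3(BJ)/def2-SVP in the gas phase; the two reaction energies told here are taken between the reactant and the product, each at its lowest located minimum, as the product side's energy less the reactant side's; in this class one molecule becomes another. This step's reaction energy: -20.7 kcal/mol in electronic energy, -20.2 kcal/mol with zero-point energy; the correction is +0.5 kcal/mol. Every vibration keeps some energy even at absolute zero, its zero-point energy; as many molecules leave as entered, and what changes is how stiff the vibrations are. Whatever the class, over 14,077 computed steps in which one molecule becomes another, the largest with 26 non-hydrogen atoms, the corrections centre on a median of 0.0 kcal/mol, with four in five between -0.9 kcal/mol and +1.8 kcal/mol; for a step whose class is not counted, that gives: the electronic reaction energy as it stands, margin 1.8 kcal/mol. For the 151 steps counted in this class alone the correction has a median of +0.6 kcal/mol and spans +0.3 kcal/mol to +0.8 kcal/mol in four cases of five; this step's own correction lies inside that range. The finer rule puts the reaction energy with zero-point energy of a further step of the class at its electronic reaction energy plus 0.6 kcal/mol, margin 0.3 kcal/mol, as far as that range reaches from the median; such a margin covers the correction alone and says nothing of how accurate either reaction energy is. On this step the coarser rule adds nothing: -20.7 kcal/mol against -20.2 kcal/mol computed, 0.5 kcal/mol apart, inside the coarser rule's margin of 1.8 kcal/mol. Worked with the class's median, -20.7 kcal/mol plus 0.6 kcal/mol comes to -20.1 kcal/mol, 0.1 kcal/mol from the computed -20.2 kcal/mol, inside the class's margin of 0.3 kcal/mol; the nearer estimate is the class's.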